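On seeing `N[c:9]1[n:6][cH:3][n:8][nH:5]1`, the forecaster thought of a five-membered ring that falls apart in a single event. The drawn structures say what has to happen. C9-N5 breaks and N6-C3 breaks. What is left is two open fragments: `[N:6]#[C:9]N`, which keeps the amino group on C9, and `[CH:3]#[N+:8][NH-:5]`, made of C3, N8 and N5 and drawn with a positive charge on N8 and a negative charge on N5. The whole event, with its labels, is `N[c:9]1[n:6][cH:3][n:8][nH:5]1>>[N+:8](#[CH:3])[NH-:5].N[C:9]#[N:6]`.

The forecaster reasoned that the ring is a very stable starting point. It reasoned that the two fragments are high in energy, and that one of them carries separated charges. The forecaster expected the reaction to cost a great deal of energy. From that cost it expected a transition state on the product side, with both breaking bonds already stretched. It expected the ring to give little back until the fragments were close to finished, and it guessed its barrier from that.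

On the two bond lengths the forecaster looked at the amino group. The forecaster argued that stretching the bond from C9 to N5 would put positive character on C9 and negative character on N5. It reasoned that the amino nitrogen could feed electrons to C9 and soften that charge. The forecaster held that the bond from N6 to C3 would have no such help. It therefore guessed a longer distance for the former at the transition state and a shorter one for the latter.

Now to the calculation. For the route itself, the path runs in one stage. In the ring the calculation gives a C9-N5 distance of 1.36 Å at the reactant end of the path and an N6-C3 distance of 1.37 Å. At the saddle point it gives C9-N5 at 2.39 Å and N6-C3 at 2.05 Å at the transition state.

The bond orders and charges need a word on their meaning: by bond order is meant the Wiberg bond order in the IAO basis, by charge the IAO charge, at B3LYP-D3(BJ)/def2-SVP. As for these two ring bonds, the bond order of N6-C3 at the transition state, 0.31, is larger than that of C9-N5, 0.17. On how much of the change is done, the two breaking bonds have made 81% of their change in bond order on average at the transition state. For the bonds that stay within the fragments the calculation gives a C9-N6 bond order of 2.51, a C3-N8 bond order of 2.08 and an N8-N5 bond order of 1.43.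

The charge argument can be held against the atoms it named. The calculation finds C9 with a charge of 0.30 e at the reactant end of the path and N5 with a charge of -0.17 e. At the saddle point it finds C9 with a charge of 0.24 e at the transition state and N5 with a charge of -0.45 e. The guess that C9 would gain positive character does not hold, though N5 does become more negative.

Next comes the cost, and the convention has to be set: the level is ωB97M-V/def2-TZVP//B3LYP-D3(BJ)/def2-SVP in the gas phase and the energies are given in electronic energy, unless something else is named; a barrier is counted from the minimum at the reactant end of the path. For the climb the calculation gives a barrier of 95.1 kcal/mol in electronic energy above the minimum at the reactant end of the path at ωB97M-V/def2-TZVP//B3LYP-D3(BJ)/def2-SVP in the gas phase. For the step from end to end it gives a reaction energy of 79.2 kcal/mol in electronic energy between the minima at the two ends of the path at ωB97M-V/def2-TZVP//B3LYP-D3(BJ)/def2-SVP in the gas phase.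

That leaves the guesses, one at a time. On the height of the climb, the blind forecast of 82.0 kcal/mol for the barrier in electronic energy above the minimum at the reactant end of the path at ωB97M-V/def2-TZVP//B3LYP-D3(BJ)/def2-SVP in the gas phase came out 13.1 kcal/mol too low. On the place of the saddle point along the route, the blind forecast that the transition state would be late holds: the saddle point is late. On the bond next to the amino-bearing carbon, the blind forecast of 2.15 Å for C9-N5 at the transition state came out 0.24 Å too short. On the other bond, the forecast of 1.95 Å for N6-C3 came out 0.10 Å too short, which counts as a hit.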